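Notes to self, read the drawing first: `COC(OC)[C@H:8]([CH:1]=[CH2:3])[N+:2](C)(C)[O-:5]`. C8 is the carbon to look at. It carries a hydrogen, the dimethoxymethyl group (an acetal carbon with two methoxy oxygens on it), the vinyl unit made of C1 and C3, and N2. N2 carries two methyl groups and O5, with a formal plus on nitrogen and a formal minus on oxygen, so this end of the molecule is an amine oxide. C1 has one hydrogen and links C8 to C3. C3 is the bare methylene end of the alkene, with two hydrogens and no other group. O5 and C3 are the two ends of a chain that runs through N2, C8 and C1, so a bond between them needs no second molecule.

The whole change as drawn: `COC(OC)[C@H:8]([CH:1]=[CH2:3])[N+:2](C)(C)[O-:5]>>COC(OC)/[CH:8]=[CH:1]/[CH2:3][O:5][N:2](C)C`. C3-O5 forms and C8-N2 breaks. C1-C8 rises to a double bond and C3-C1 drops to a single bond. The nitrogen-oxygen bond is drawn on both sides, and both formal charges are gone in the product, which has the two methyl groups still on nitrogen and the acetal carbon now on an alkene carbon.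

The fork lies in the geometry of the new alkene. Both paths start from this one reactant and make and break the same bonds, and they go by the name of the alkene they end at. One path ends at `COC(/[CH:8]=[CH:1]/[CH2:3][O:5][N:2](C)C)OC`, the E-alkene, and the other at `COC(/[CH:8]=[CH:1]\[CH2:3][O:5][N:2](C)C)OC`, the Z-alkene. In the E-alkene the acetal carbon and C3 stand on opposite sides of the C1-C8 double bond, and in the Z-alkene on one and the same side.

From the structures alone, the choice should come down to where the dimethoxymethyl group on C8 points at the transition state. The forecaster reasoned that an outward placement away from the nitrogen methyls would give the E-alkene. The forecaster reasoned that an inward placement toward the forming C3-O5 bond would give the Z-alkene. It thought that the inward group would run into the migrating methylene and the nitrogen methyls, and it judged that this contact would cost real energy. The forecaster argued that no compensating attraction would offset it. The forecaster expected that the E-alkene path would have the lower barrier. It thought that the gap would scale with the size of the group on C8, and it judged that dimethoxymethyl would sit between methyl and tertiary butyl in size.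

Unless something else is named, barriers are counted from the reactant at its lowest located minimum and given in electronic energy, in the gas phase, at ωB97M-V/def2-TZVP//B3LYP-D3(BJ)/def2-SVP. On the order of the two barriers, the blind forecast that the E-alkene path would have the lower barrier holds: the barrier in electronic energy above the reactant at its lowest located minimum at ωB97M-V/def2-TZVP//B3LYP-D3(BJ)/def2-SVP in the gas phase on the E-alkene path, 19.9 kcal/mol, is lower than that on the Z-alkene path, 26.9 kcal/mol. The size of the gap is next: the blind forecast of 2.5 kcal/mol for the gap by which the E-alkene path would lie below the other, both barriers taken in electronic energy above the reactant at its lowest located minimum at ωB97M-V/def2-TZVP//B3LYP-D3(BJ)/def2-SVP in the gas phase, came out 4.5 kcal/mol too small. Put as a difference between the two paths, the barrier in electronic energy above the reactant at its lowest located minimum at ωB97M-V/def2-TZVP//B3LYP-D3(BJ)/def2-SVP in the gas phase of the E-alkene path lies 7.0 kcal/mol below that of the Z-alkene path. The E-alkene path is favoured over the Z-alkene path, of the paths computed.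

Now the saddle points of the two paths, with C3-O5 and C8-N2 as the bonds to watch. By bond order is meant the Wiberg bond order in the IAO basis, at B3LYP-D3(BJ)/def2-SVP. Where on its path does each saddle point stand? The transition state is central in both paths. Take the E-alkene path and its two bonds: C8-N2 is further along than C3-O5 at the E-alkene transition state. Then the Z-alkene path and the same pair: C8-N2 is further along than C3-O5 at the Z-alkene transition state. Setting the two saddle points side by side, the two paths are about the same in the mean share of their change in bond order that the two forming and breaking bonds have made, the share of its change in bond order that C3-O5 has made, the share of its change in bond order that C8-N2 has made and the synchronicity, all at the transition state.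

And the two ends of each path? The reaction energy in electronic energy between the reactant and the product, each at its lowest located minimum at ωB97M-V/def2-TZVP//B3LYP-D3(BJ)/def2-SVP in the gas phase on the Z-alkene path, -12.2 kcal/mol, and that on the E-alkene path, -11.5 kcal/mol, are about the same.

For a second reading of the pair, the barrier in electronic energy above the reactant at its lowest located minimum at B3LYP-D3(BJ)/def2-SVP in the gas phase on the E-alkene path, 8.9 kcal/mol, is lower than that on the Z-alkene path, 15.8 kcal/mol.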